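`O=C(C(F)(F)F)N1Cc2[c:5]c(c(cc2C2(C=CC(=O)C=C2)CC1)OC)OC[CH:8]=[CH2:9]`

The bonds to watch are C9-C5 and C9-C8 in `O=C(C(F)(F)F)N1Cc2[c:5]c(c(cc2C2(C=CC(=O)C=C2)CC1)OC)OC[CH:8]=[CH2:9]>>C1Oc2[c:5]([CH2:9][CH:8]1)c1CN(C(=O)C(F)(F)F)CCC3(C=CC(=O)C=C3)c1cc2OC`. C9-C5 forms, C9-C8 drops to a single bond, and no bond is drawn as breaking. This is a six-membered ring closure by an aryl radical on an allyl group. In the reactant C5 is a ring carbon with an unpaired electron and no hydrogen. One ring neighbour of C5 bears the oxygen of the allyl ether, and the other bears a methylene group joined to the amide nitrogen. C9 is the terminal methylene carbon of the allyl group, and C8 is its inner carbon, joined to the methylene group on oxygen. In the product C8 carries the unpaired electron and C5 is bonded to C9. The cyclohexadienone ring holds two further carbon-carbon double bonds, and the drawing leaves them unchanged. How long is C9-C5 at the saddle point, and how far has C9-C8 moved from its length in the reactant? The allyl group carries C9-C8 at 1.32 Å at the start of the path. The computation gives a C9-C5 length of 2.32 Å in the transition structure, with C9-C8 at 1.34 Å at the transition state. The closed ring has C9-C5 measuring 1.52 Å at the end of the path, with C9-C8 measuring 1.48 Å in the path's last minimum. How high does the barrier lie, and where does the step lie in energy? Now the energies: gas-phase free energy (low modes treated after Grimme, 1 atm and 298 K) is meant, measured from the starting minimum. Both energies and geometries rest on a neural network potential named OrbMol v2. The closure has a 7.5 kcal/mol barrier. It comes with a -34.2 kcal/mol reaction energy, from one end of the path to the other. The path began from a single starting conformer. The potential was fitted to ωB97M-V in def2-TZVPD.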